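Read as drawn, the two partners of this cycloaddition carry their substituents directly at the reacting centres. In `FC(F)(F)[C:7]#[N+:9][O-:4]` the trifluoromethyl group sits on C7, which is triply bonded to the positively charged N9, and N9 in turn holds the negatively charged O4. In `C[C:3]1=[CH:5]C1` the ring has three members; its double bond joins C3, which bears a methyl group, to C5, which bears a hydrogen, and both carbons are tied to the same methylene carbon. The product `C[C@:3]12C[C@H:5]1[C:7](C(F)(F)F)=[N:9][O:4]2` shows where the atoms end up. C7-C5 forms and O4-C3 forms, so the oxygen goes to the methyl-bearing carbon and the carbon with the trifluoromethyl group goes to the unsubstituted one. C7-N9 drops to a double bond, and C5-C3 drops to a single bond. The small carbocycle stays intact and becomes fused to the new heterocycle along C5-C3. At the saddle point the reacting atoms C3, C5, C7, N9 and O4 form a ring of five atoms.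

The structures of the saddle point and of the minima on both sides were optimised at B3LYP-D3(BJ)/def2-SVP in the gas phase; every other level discussed here is a single point on those structures. Two questions are then open. How high is the barrier at the level of the optimisation? And how does the number differ when other levels are applied to the same structures?

A convention is needed for the energies: barriers are counted from the separated molecules; unless something else is named they are given in electronic energy, in the gas phase, at B3LYP-D3(BJ)/def2-SVP. For the approach of the two molecules the calculation gives a barrier of 3.8 kcal/mol in electronic energy above the separated molecules at B3LYP-D3(BJ)/def2-SVP in the gas phase. The ring closure ends at a reaction energy in electronic energy between the separate, relaxed molecules of the two sides at B3LYP-D3(BJ)/def2-SVP in the gas phase that comes to -74.3 kcal/mol.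

The level nearest in name keeps the basis set and the dispersion term. Here the saddle point carries a barrier of 4.5 kcal/mol in electronic energy above the separated molecules at PBE0-D3(BJ)/def2-SVP//B3LYP-D3(BJ)/def2-SVP in the gas phase, and going from B3LYP-D3(BJ)/def2-SVP to PBE0-D3(BJ)/def2-SVP//B3LYP-D3(BJ)/def2-SVP, in electronic energy in the gas phase, moves the barrier, counted from the separated molecules, by 0.7 kcal/mol, which counts as about the same. The product side is described by a reaction energy in electronic energy between the separate, relaxed molecules of the two sides at PBE0-D3(BJ)/def2-SVP//B3LYP-D3(BJ)/def2-SVP in the gas phase that comes to -81.2 kcal/mol.

The two remaining levels share a different basis set. With the one, the computed result is a barrier of 10.3 kcal/mol in electronic energy above the separated molecules at M06-2X/def2-TZVP//B3LYP-D3(BJ)/def2-SVP in the gas phase. Against the level of the geometry, going from B3LYP-D3(BJ)/def2-SVP to M06-2X/def2-TZVP//B3LYP-D3(BJ)/def2-SVP, in electronic energy in the gas phase, raises the barrier, counted from the separated molecules, by 6.4 kcal/mol. Its companion value is a reaction energy in electronic energy between the separate, relaxed molecules of the two sides at M06-2X/def2-TZVP//B3LYP-D3(BJ)/def2-SVP in the gas phase that comes to -78.0 kcal/mol.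

With the other, the single points yield a barrier of 8.3 kcal/mol in electronic energy above the separated molecules at ωB97M-V/def2-TZVP//B3LYP-D3(BJ)/def2-SVP in the gas phase, alongside a reaction energy in electronic energy between the separate, relaxed molecules of the two sides at ωB97M-V/def2-TZVP//B3LYP-D3(BJ)/def2-SVP in the gas phase that comes to -82.0 kcal/mol. For this case, going from B3LYP-D3(BJ)/def2-SVP to ωB97M-V/def2-TZVP//B3LYP-D3(BJ)/def2-SVP, in electronic energy in the gas phase, raises the barrier, counted from the separated molecules, by 4.5 kcal/mol.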